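Methyl member: `N#Cc1cccc([C:2]#[N+:7][O-:6])c1.C[C:5]#[CH:3]>>C[c:5]1[c:2](-c2cccc(C#N)c2)[n:7][o:6][cH:3]1`. Methoxy member: `N#Cc1cccc([C:2]#[N+:7][O-:6])c1.CO[C:5]#[CH:3]>>CO[c:5]1[c:2](-c2cccc(C#N)c2)[n:7][o:6][cH:3]1`. Each of the two reactions drawn here, read from left to right, is a 1,3-dipolar cycloaddition of a nitrile oxide to an alkyne.

Same in both: the nitrile oxide, a benzene ring carrying a cyano group and, meta to it, the three-atom chain C2, N7, O6. C2 is attached to the ring and triple-bonded to N7; N7 has a formal plus charge and O6 a formal minus. Its partner is a terminal alkyne, with a hydrogen on C3 and a triple bond between C3 and C5. Also the same in both: two bonds form, C2-C5 and O6-C3, and no atom-to-atom link breaks as drawn. The new bonds close a five-membered ring of C2, N7, O6, C3 and C5. C2-N7 and C5-C3, each drawn triple in the reactants, are ring bonds in the product.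

The one changed group sits on C5. In the methyl member it is a methyl group, and the alkyne is propyne. In the methoxy member it is a methoxy group, attached through its oxygen, and the alkyne is methoxyethyne. C5 gains the new bond C2-C5, so the varied group stands directly on a reacting atom.

Each product is an isoxazole, with O6 bonded to N7 and C3. The cyanophenyl ring sits on C2, right next to the varied group on C5.

At 1.0 kcal/mol or less a gap counts as too close to call; the level B3LYP-D3(BJ)/def2-SVP and the gas phase apply to every barrier here; both kinds of energy are computed on one set of geometries, optimised at B3LYP-D3(BJ)/def2-SVP, with the harmonic frequencies from there; both members' barriers are counted from the separated molecules; 298.15 K and 1 atm, ideal gas, are the conditions of the free energies; two freely moving molecules have become one body at the saddle point, which trades translation and rotation for vibration, and the free energy counts this trade where the electronic energy does not. The barriers in electronic energy are 12.9 kcal/mol for the methyl member and 10.2 kcal/mol for the methoxy member; the gap is 2.7 kcal/mol, and the lower barrier is the methoxy member's. In free energy, the methyl member has a barrier of 24.6 kcal/mol and the methoxy member one of 22.7 kcal/mol: the methoxy member has the lower barrier, by 1.9 kcal/mol. The change from electronic energy to free energy moves the methyl member's barrier by +11.7 kcal/mol and the methoxy member's by +12.5 kcal/mol; the methoxy member's barrier less the methyl member's makes a gap of -2.7 kcal/mol before the change and of -1.9 kcal/mol after, a move of 0.8 kcal/mol. With 182 pairs of 139 reactions of this class counted, a gap moves by 0.6 kcal/mol in the median where a barrier moves by 12.2 kcal/mol (sizes alone), and by 1.2 kcal/mol or less in eight pairs of ten; counted over the 99 pairs whose gap is called in electronic energy: the same order in free energy in 81, the other order in 1, too close to call in 17; this pair is one of those counted. Where a further pair of the class comes in, the gap in free energy is usually found within 1.2 kcal/mol of the gap in electronic energy; a single barrier is another matter: its median move, 12.2 kcal/mol, is at least twice the gap's, 0.6 kcal/mol; the 1.2 kcal/mol comes from the spread of the gaps' moves and says nothing of the error of the harmonic treatment. This pair's own move of the gap, 0.8 kcal/mol, lies within the 1.2 kcal/mol that covers eight cases of ten; the methoxy member has the lower barrier in electronic energy and in free energy alike: the order holds.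

How often such an estimate holds was counted on some computed cases of the class; for further cases it may hold less often.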